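`C[N-:9][N+:6]#[C:4]c1ccc(F)cc1.N#C[C:2]#[CH:7]`

The ring in which the bonds change has five atoms: C4, N6 and N9 of one partner, C2 and C7 of the other. The three-atom partner is `C[N-:9][N+:6]#[C:4]c1ccc(F)cc1`, in which C4 carries the fluorophenyl group, N6 bears the formal positive charge and N9 bears the formal negative charge and a methyl group. The two-atom partner is `N#C[C:2]#[CH:7]`, an alkyne in which C2 carries the cyano group and C7 carries a hydrogen.

What has to happen for the ring to close? C4-C7 forms and N9-C2 forms. The drawn triple bond C4-N6 drops to a bond of the ring in the product, and the same is true of the triple bond C7-C2. The result is `C[n:9]1[n:6][c:4](-c2ccc(F)cc2)[cH:7][c:2]1C#N`, a five-membered ring with the methyl group still on N9, the cyano group on the neighbouring C2, and the fluorophenyl group on C4.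

The structures leave several things open. How high is the climb? Where on the path does the top lie? Do the two new bonds close in step, or does one go ahead of the other? Does the path hold one stage or several?

Two conventions are needed for the walk along the path. For the energies, what follows is electronic energy at B3LYP-D3(BJ)/def2-SVP in the gas phase wherever nothing else is named, with each barrier counted from the complex of the two partners. For the bonds, the bond orders are of Wiberg's kind, in the IAO basis and the charges are IAO charges.

Where do the four ring-closing atoms stand at the reactant end of the stretch? The things to look at are the two gaps between the partners, carbon to carbon and nitrogen to carbon. In the calculation, at 2% of the stretch of the path in which the bonds change the electronic energy at B3LYP-D3(BJ)/def2-SVP in the gas phase is 2.7 kcal/mol above the complex of the two partners, with C4-C7 at 2.51 Å (bond order 0.12), N9-C2 at 2.73 Å (0.06).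

How high does the energy get from there? The computed path tops out with a barrier of 3.6 kcal/mol in electronic energy above the complex of the two partners at B3LYP-D3(BJ)/def2-SVP in the gas phase. On the same geometries, the second method yields a barrier of 6.1 kcal/mol in electronic energy above the complex of the two partners at ωB97M-V/def2-TZVP//B3LYP-D3(BJ)/def2-SVP in the gas phase.

Where is that top? In terms of the changing bonds, the transition state lies at 17% of the stretch of the path in which the bonds change. At that place the two gaps are again what to look at: at 17% of the stretch of the path in which the bonds change the electronic energy at B3LYP-D3(BJ)/def2-SVP in the gas phase is 3.6 kcal/mol above the complex of the two partners, with C4-C7 at 2.30 Å (bond order 0.23), N9-C2 at 2.59 Å (0.12). As a verdict on its position, judged by how far the bond changes have come, the transition state is early.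

Is there any resting place on the way to the product? According to the computed profile, the path has a single stage.

What remains is the product side of the path, where the question is how each of the two contacts compares with a ring bond. The carbon-carbon contact and the nitrogen-carbon contact are to be read side by side, each by its length and its bond order. There, at 75% of the stretch of the path in which the bonds change the electronic energy at B3LYP-D3(BJ)/def2-SVP in the gas phase is 49.9 kcal/mol below the complex of the two partners, with C4-C7 at 1.53 Å (bond order 1.11), N9-C2 at 1.87 Å (0.78).

Which of the two new bonds goes ahead? A marker for each is the place where it reaches the midpoint of its change: C4-C7 is half changed at 43% of the stretch of the path in which the bonds change, and N9-C2 is half changed at 63% of that stretch. As for the sequence, along the path C4-C7 changes before N9-C2.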